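The question: what does the step `C/[CH:2]=[CH:6]/[CH2:7][O:5]/[CH:1]=[CH:9]\C(=O)C(F)(F)F>>C[C@H:2]([CH:6]=[CH2:7])[C@@H:9](C(=O)C(F)(F)F)[CH:1]=[O:5]` do to its bonds, and what barrier does the calculation give for it?

The bond C9-C2 has to form and the bond O5-C7 has to break. Read the reactant as a chain: C2 is doubly bonded to C6, C6 is joined to the methylene carbon C7, C7 to the ether oxygen O5, O5 to C1, and C1 is doubly bonded to C9. C2 and C9, the two ends of this chain, are the atoms that become joined. C2 carries the methyl group and C9 carries the trifluoroacetyl group, and none of the bonds inside that group changes. As drawn, the methyl group and C7 stand trans across the C6-C2 double bond, and O5 and the trifluoroacetyl group stand cis across the C9-C1 double bond.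

Loss of O5-C7 leaves O5 bonded to C1 alone, so C1-O5 rises to a double bond and C9-C1 drops to a single bond, which gives an aldehyde group. At the other end of the chain, C6-C2 drops to a single bond and C7-C6 rises to a double bond, so C7 ends as a terminal methylene. In the product, C9 carries the aldehyde carbon C1, the trifluoroacetyl group and C2, and C2 carries the methyl group and the vinyl group made of C6 and C7. Both C2 and C9 are stereocentres as drawn. Reactant and product are isomers. All these changes belong to one step with one saddle point, where the reacting atoms form a ring of six atoms, a chair, with the trifluoroacetyl carbonyl group s-cis to the reacting C9-C1 double bond.

No structure was relaxed in a solvent: each number there rests on single points at the gas-phase geometries and is set against the gas phase; energies are electronic, at B3LYP-D3(BJ)/def2-SVP, the barrier counted from the minimum at the reactant end of the path; 0.5 kcal/mol or less counts as about the same.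

The calculation gives this step a barrier of 24.8 kcal/mol in the gas phase.

With the conductor-like model, acetonitrile lowers the barrier by 0.3 kcal/mol; toluene lowers it by 0.2 kcal/mol: both count as about the same as in the gas phase.

With SMD, acetonitrile raises the barrier by 0.1 kcal/mol; toluene raises it by 0.5 kcal/mol: both count as about the same as in the gas phase.

The two continuum models part most for toluene: SMD gives a barrier 0.7 kcal/mol higher than the conductor-like model.

Charges are IAO charges.

The labelled atoms are C2, C6, C7, O5, C1 and C9, the chain of the ether as drawn, and at them C9-C2 forms, O5-C7 breaks, C1-O5 and C7-C6 rise to double bonds, and C9-C1 and C6-C2 drop to single bonds.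

Signs aside, the labelled atoms bear 0.14 e more charge at the transition state than at the reactant end of the path.

Of every 100 steps computed alike whose labelled atoms bear over 0.10 e more charge, signs aside, at the transition state, acetonitrile in the conductor-like model lowers the barrier in 64, leaves it about the same in 20 and raises it in 16: this step is one of the 20 with about the same barrier; in SMD acetonitrile leaves this step's barrier about the same.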